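`CC[CH:1]=[C:3]=O.CCC=[C:5]=[O:2]`

Question: what do the two molecules of this step become, and which of their atoms take part?

An ethyl group sits on C1 of `CC[CH:1]=[C:3]=O`; C1 also carries a hydrogen and is doubly bonded to C3, the central carbon of this ketene, which bears a doubly bonded oxygen. The second molecule, `CCC=[C:5]=[O:2]`, has the same constitution, and here the ethyl group stands next to the reacting carbon: C5 is doubly bonded to O2 on one side and, on the other, to a carbon bearing a hydrogen and the ethyl group. The one product is `CC/C=[C:5]1\[C@H:1](CC)[C:3](=O)[O:2]1`.

The step drawn here, read from left to right, is a [2+2] cycloaddition of two ketenes to a 4-alkylidene beta-lactone (the diketene type).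

Two bonds form, each joining one molecule to the other: C1-C5 links carbon to carbon, and C3-O2 links carbon to oxygen. Nothing breaks outright in the drawing: C1-C3 drops to a single bond, and C5-O2 drops to a single bond. The product holds a four-membered ring of three carbons and one oxygen. In that ring C1 is a drawn stereocentre, C3 is a carbonyl carbon with its oxygen outside the ring, and C5 has a double bond to the exocyclic carbon that bears the second ethyl group.

The comparison is of electronic energies in the gas phase; by reaction energy is meant the difference between the separate, relaxed molecules of the two sides; only the level of the energy changes: the geometries are those of B3LYP-D3(BJ)/def2-SVP. From M06-2X/def2-TZVP to ωB97M-V/def2-TZVP this step's reaction energy goes from -30.4 kcal/mol to -32.3 kcal/mol: a shift of -1.9 kcal/mol. In this class, with 134 steps counted, the same change of level shifts the reaction energy by -1.9 kcal/mol in the median, by -2.5 kcal/mol to -1.3 kcal/mol in eight of ten; this step, one of those counted, lies inside that span. For a further step in this class, the class's rule gives its reaction energy at ωB97M-V/def2-TZVP as the one at M06-2X/def2-TZVP less 1.9 kcal/mol; the margin is 0.6 kcal/mol, that span's farthest reach from its median; the margin tells how well the one level can stand in for the other in this class, not how accurate either is. Worked on this step, -30.4 kcal/mol less 1.9 kcal/mol makes -32.3 kcal/mol: the value at ωB97M-V/def2-TZVP, to the tenth.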